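`O[CH:8]=[CH2:1].[H]/N=C(/N)[CH:6]=O`

Two bonds have to be made, C1-C6 and C8-H6, and one has to be broken, C6-H6. The reactants are the enol `O[CH:8]=[CH2:1]` and the aldehyde `[H]/N=C(/N)[CH:6]=O`; the single product is `[H]/N=C(/N)[C:6](=O)[CH2:1][CH2:8]O`. In the enol, C1 is the terminal methylene carbon and C8 is the carbon that bears the hydroxyl group. In the aldehyde, C6 is the carbonyl carbon; it carries H6, the carbonyl oxygen and an amidine carbon with its imine and amino nitrogens. In the product, C6 keeps its carbonyl oxygen and is bonded to C1 in place of H6, and the former H6 sits on C8, next to the hydroxyl group. The double bond C8-C1 drops to a single bond. The four reacting atoms C1, C6, H6 and C8 form a ring of four atoms at the transition state, so the hydrogen is handed from C6 to C8 inside the same ring in which the new carbon-carbon bond closes.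

Three questions are open from the drawings. How long are the three changing bonds at the saddle point? How far has each come in bond order? How evenly is the change shared among them?

Bond orders (Wiberg, IAO basis) and IAO charges are ours, at B3LYP-D3(BJ)/def2-SVP on the geometries of the RGD1 data set. The saddle point and the energies are that set's own: electronic energies at B3LYP-D3/TZVP in the gas phase, each side as the set optimised it, each molecule on its own. The set assigned the saddle point to this reaction with a trained classifier, and it reports no path followed from it at a DFT level.

The optimised saddle point shows 1.78 Å for C8-H6 and 1.63 Å for C1-C6 and 1.23 Å for C6-H6 at the transition state. On the carbon-carbon bond and the bond to hydrogen at C6: C1-C6 has made 80% of its change in bond order, and C6-H6 has made 28% of its change in bond order. For the other new bond, C8-H6 has made 20% of its change in bond order. Between the two new bonds the comparison is plain: C1-C6 is further along than C8-H6 at the transition state. The same holds against the breaking bond, where C1-C6 is further along than C6-H6 at the transition state.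

What remains of the enol double bond in this picture? The bond-order analysis has C8-C1 with a bond order of 1.10 at the transition state. How even is the change over the ring? The computed measure is a synchronicity of 0.56 at the transition state. Where does the structure stand between the two sides? Here on average the three forming and breaking bonds stand at 43% of their change in bond order at the transition state, and the saddle point is central.

Only now the energies. How high is the climb to this four-membered arrangement? The calculation finds a barrier of 45.6 kcal/mol above the separate reactants. How do the two sides compare? The addition comes with a -27.4 kcal/mol reaction energy. The way back, in which the product gives up C1-C6 and returns H6 to C6, has a reverse barrier above the product that comes to 73.0 kcal/mol.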